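Question: for the step `c1ccc(S[C:5]([CH:3]=[CH2:1])=[CH2:9])cc1.FC(F)[CH:7]=[O:2]>>FC(F)[C@@H:7]1[CH2:1][CH:3]=[C:5](Sc2ccccc2)[CH2:9][O:2]1`, how high is the barrier at each of several levels of theory on one set of geometries, and what is the reaction energy at each of them?

Answer: at the saddle point the bonds change in a ring of six atoms, with C1, C3, C5, C9, O2 and C7 in that order around it. The transition state is endo, the reference group being the difluoromethyl group. Around this ring the drawn structures show two bonds that form, C1-C7 and C9-O2. C1-C3 drops to a single bond, C5-C9 drops to a single bond and C7-O2 drops to a single bond, while C3-C5 rises to a double bond. The sulfur with its phenyl ring stays on C5, and the difluoromethyl group stays on C7.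

As drawn, from left to right, this step is a hetero-Diels-Alder reaction of a diene with a heterodienophile.

The saddle point and the minima on both sides were optimised at B3LYP-D3(BJ)/def2-SVP, and every other level is a single point on those geometries. Three questions are open. What does going from the geometry's own level to each of the others do to the barrier? How high is the barrier at each level? What reaction energy does each level give?

Here the level is B3LYP-D3(BJ)/def2-SVP in the gas phase, energies are told in electronic energy and a barrier is measured from the separated molecules, save where something else is named.

The shifts come first, beginning with the dispersion term in the geometry's own level: at B3LYP-D3(BJ)/def2-SVP, in electronic energy, the D3(BJ) dispersion term lowers the barrier, counted from the separated molecules, by 9.0 kcal/mol. Staying with the same basis set, going from B3LYP-D3(BJ)/def2-SVP to ωB97X-D/def2-SVP//B3LYP-D3(BJ)/def2-SVP, in electronic energy in the gas phase, raises the barrier, counted from the separated molecules, by 3.8 kcal/mol. With a second basis set, going from B3LYP-D3(BJ)/def2-SVP to M06-2X/6-31G(d)//B3LYP-D3(BJ)/def2-SVP, in electronic energy in the gas phase, raises the barrier, counted from the separated molecules, by 2.3 kcal/mol. With a third basis set, going from B3LYP-D3(BJ)/def2-SVP to PBE0-D3(BJ)/def2-TZVP//B3LYP-D3(BJ)/def2-SVP, in electronic energy in the gas phase, raises the barrier, counted from the separated molecules, by 3.0 kcal/mol.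

Now the barriers themselves, taken in the same order of levels. For this saddle point the calculation gives a barrier of 10.7 kcal/mol in electronic energy above the separated molecules at B3LYP-D3(BJ)/def2-SVP in the gas phase. Next comes a barrier of 19.7 kcal/mol in electronic energy above the separated molecules at B3LYP/def2-SVP//B3LYP-D3(BJ)/def2-SVP in the gas phase. The same structures then carry a barrier of 14.5 kcal/mol in electronic energy above the separated molecules at ωB97X-D/def2-SVP//B3LYP-D3(BJ)/def2-SVP in the gas phase. After that stands a barrier of 13.0 kcal/mol in electronic energy above the separated molecules at M06-2X/6-31G(d)//B3LYP-D3(BJ)/def2-SVP in the gas phase. The last of the five is a barrier of 13.7 kcal/mol in electronic energy above the separated molecules at PBE0-D3(BJ)/def2-TZVP//B3LYP-D3(BJ)/def2-SVP in the gas phase.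

The third question concerns the two ends of the step, the diene and the aldehyde on one side and the ring product on the other. Here the calculation finds a -36.0 kcal/mol reaction energy in electronic energy between the separate, relaxed molecules of the two sides at B3LYP-D3(BJ)/def2-SVP in the gas phase. Next comes a -30.0 kcal/mol reaction energy in electronic energy between the separate, relaxed molecules of the two sides at B3LYP/def2-SVP//B3LYP-D3(BJ)/def2-SVP in the gas phase. The same minima then carry a -41.1 kcal/mol reaction energy in electronic energy between the separate, relaxed molecules of the two sides at ωB97X-D/def2-SVP//B3LYP-D3(BJ)/def2-SVP in the gas phase. After that stands a -42.5 kcal/mol reaction energy in electronic energy between the separate, relaxed molecules of the two sides at M06-2X/6-31G(d)//B3LYP-D3(BJ)/def2-SVP in the gas phase. The last of the five is a -37.2 kcal/mol reaction energy in electronic energy between the separate, relaxed molecules of the two sides at PBE0-D3(BJ)/def2-TZVP//B3LYP-D3(BJ)/def2-SVP in the gas phase.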